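`C/[N:2]=[C:6](\O)[O:5][NH:1][CH3:7]`

Student: How high is the barrier for moving the methyl group from one nitrogen to the other in this molecule, and how does the answer depend on the level that is asked?

Tutor: Start with the ring of atoms in which the bonds change. At the saddle point the reacting atoms N1, O5, C6, N2 and C7 form a ring of five atoms. Now read the reaction as drawn: `C/[N:2]=[C:6](\O)[O:5][NH:1][CH3:7]>>C[N:2](/[C:6](O)=[O+:5]\[NH-:1])[CH3:7]`. In the reactant `C/[N:2]=[C:6](\O)[O:5][NH:1][CH3:7]` the methyl carbon C7 hangs on N1, which is bonded to O5. O5 is bonded to C6, and C6 carries a hydroxyl group and a double bond to N2, which has a methyl group of its own.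

In the step, C7-N1 breaks and C7-N2 forms. The methyl group thus travels across the chain from one nitrogen to the other. As this happens, C6-N2 drops to a single bond and C6-O5 rises to a double bond. The product `C[N:2]([CH3:7])/[C:6](O)=[O+:5]\[NH-:1]` is drawn with two methyl groups on N2, a positive formal charge on O5 and a negative one on N1, which keeps a single hydrogen.

The saddle point and the minima on both sides of it were optimised at B3LYP-D3(BJ)/def2-SVP; each other level is a single point on those geometries. What does it cost to carry C7 across the ring? How does that cost look at each of the levels? A word on conventions comes ahead of the energies: what follows is electronic energy at B3LYP-D3(BJ)/def2-SVP in the gas phase wherever nothing else is named, with each barrier counted from the minimum at the reactant end of the path.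

As for the climb, on the geometries optimised at B3LYP-D3(BJ)/def2-SVP, the saddle point's and those of the minima on both sides, the barrier in electronic energy above the minimum at the reactant end of the path in the gas phase comes to 79.7 kcal/mol at B3LYP-D3(BJ)/def2-SVP, 81.0 kcal/mol at B3LYP/def2-SVP and 84.8 kcal/mol at M06-2X/def2-TZVP.

The reaction energies form a separate question. At the geometry's own level the step comes out with a reaction energy of 40.6 kcal/mol in electronic energy between the minima at the two ends of the path at B3LYP-D3(BJ)/def2-SVP in the gas phase. The next level yields a reaction energy of 41.5 kcal/mol in electronic energy between the minima at the two ends of the path at B3LYP/def2-SVP//B3LYP-D3(BJ)/def2-SVP in the gas phase. The third level assigns the step a reaction energy of 43.0 kcal/mol in electronic energy between the minima at the two ends of the path at M06-2X/def2-TZVP//B3LYP-D3(BJ)/def2-SVP in the gas phase.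

Now the shifts of the barrier against the geometry's own level, in the same order of levels. For this saddle point, going from B3LYP-D3(BJ)/def2-SVP to B3LYP/def2-SVP//B3LYP-D3(BJ)/def2-SVP, in electronic energy in the gas phase, raises the barrier, counted from the minimum at the reactant end of the path, by 1.3 kcal/mol. Likewise, going from B3LYP-D3(BJ)/def2-SVP to M06-2X/def2-TZVP//B3LYP-D3(BJ)/def2-SVP, in electronic energy in the gas phase, raises the barrier, counted from the minimum at the reactant end of the path, by 5.1 kcal/mol.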